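Step in view, `C[N:2](C)[C@H:1](N)[CH2:3][O:4]N>>C[N:2](C)[CH2:3][C@H:1](N)[O:4]N`: C3-N2 and C1-O4 form, C3-O4 and C1-N2 break. The bonds that change in this step: a carbon-nitrogen bond forms, a carbon-oxygen bond forms, a carbon-nitrogen bond breaks and a carbon-oxygen bond breaks; the members of its class, steps that start from one molecule, drawn from two public data sets and recomputed here, share this pattern. The class takes in which changing bonds share an atom and leaves out all else in a structure; in size the members go up to 9 non-hydrogen atoms.

The reactant is one acyclic, neutral molecule. C1 is a stereocentre: it carries one hydrogen, a primary amino group, the dimethylamino nitrogen N2 and the methylene carbon C3. N2 has two methyl groups and its bond to C1, which gives it three carbon neighbours. C3 has two hydrogens and is bonded on to O4, and O4 in turn carries an amino nitrogen, making that end of the molecule an aminooxy group. The dimethylamino group and the aminooxy group stand on neighbouring carbons, one on C1 and one on C3, and these are the two groups that trade places. The reacting atoms at the saddle point make a ring of four atoms, in the order C1, N2, C3, O4. The product is again one acyclic, neutral molecule, and what is new in it is this: the methylene carbon C3 bears the dimethylamino group through N2, and C1 bears the aminooxy group through O4.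

Both barriers count from the minimum at the reactant end of the path, at B3LYP-D3(BJ)/def2-SVP in the gas phase, with geometries and harmonic frequencies of that level; in this class one molecule passes through the saddle point. Zero-point energy is what a molecule's vibrations keep at absolute zero; a barrier takes in its change from starting point to saddle point. This step's barrier: 72.2 kcal/mol in electronic energy, 68.3 kcal/mol with zero-point energy; the correction is -3.9 kcal/mol. 104 steps of the class are counted: their median correction is -4.0 kcal/mol, and four of five run from -4.6 kcal/mol to -2.8 kcal/mol; this step's correction lies inside that range. To estimate a further step of this class, take 4.0 kcal/mol off its electronic barrier and expect to be within 1.2 kcal/mol, as for at least four in five counted steps. Here: 72.2 kcal/mol less 4.0 kcal/mol leaves 68.2 kcal/mol, against 68.3 kcal/mol computed: 0.1 kcal/mol apart, inside the margin.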